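In the reaction `CC(=O)[c:4]1nc[cH:5][n:2][n:6]1.CC(=O)OCC[C:9]#[CH:7]>>CC(=O)OCC[c:9]1[cH:5]cn[c:4](C(C)=O)[cH:7]1.[N:2]#[N:6]`, an acetyl group sits on C4 of the triazine, a six-membered ring in which C4 lies between N6 and the third ring nitrogen. C5, across the ring from C4, bears one hydrogen and is bonded to N2 and to a ring carbon with one hydrogen of its own. N2 and N6 are neighbours, and they link C5 to C4 along one side of the ring. The partner is a terminal alkyne: C7 bears one hydrogen, and C9 bears a chain of two methylene groups that ends at the oxygen of an acetate ester. As drawn, from left to right, this step is a Diels-Alder reaction of a triazine or pyridazine with an alkyne in which dinitrogen leaves in the same kinetic step. From the saddle point the path followed at this level leads down to the aromatic ring and dinitrogen and passes the bicyclic adduct's geometry without stopping at a minimum. Two bonds form and two break. C4-C7 and C5-C9 form, joining the two alkyne carbons to the opposite ring atoms of the triazine. C4-N6 and N2-C5 break, and N2 and N6 leave as `[N:2]#[N:6]`, in which N6-N2 is drawn as a triple bond. C7-C9, the triple bond of the alkyne, is drawn as a ring bond in the product. The new six-membered ring of the pyridine `CC(=O)OCC[c:9]1[cH:5]cn[c:4](C(C)=O)[cH:7]1` holds C4-C7 and C5-C9: C4 bears the acetyl group and is bonded to the ring nitrogen, C9 bears the ester chain, and C5 and C7 bear one hydrogen each. The class here is one where two molecules meet at the saddle point; the barriers stand above the separated molecules, and B3LYP-D3(BJ)/def2-SVP, gas phase, supplied energies, geometries and harmonic frequencies. No vibration is ever at rest; what all of them keep at absolute zero is the zero-point energy, and its change enters the barrier. This step shows 16.7 kcal/mol as electronic barrier and 17.7 kcal/mol with zero-point energy, hence a correction of +1.0 kcal/mol. 296 of this class's steps give a median correction of +0.8 kcal/mol; their middle four fifths span +0.5 kcal/mol to +1.1 kcal/mol; the step told here lies inside that range. An estimate for a further step of the class: its electronic barrier and 0.8 kcal/mol on top, give or take 0.3 kcal/mol; at least four counted steps in five bear that out. Here: 17.5 kcal/mol by the sum, 17.7 kcal/mol by the calculation: 0.2 kcal/mol apart, inside the margin.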